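Begin at the reactant end of the path, before any bond has started to change, and look at the step as it is drawn, with labels on the reacting atoms: `CC(=O)[C@@H:9]1[CH:7]=[CH:2][CH2:6][O:4][S@:1]1=O>>CC(=O)/[CH:9]=[CH:7]/[CH:2]=[CH2:6].O=[S:1]=[O:4]`.

The step drawn here, read from left to right, is a retro-hetero-Diels-Alder loss of sulfur dioxide from a sultine to a diene.

What do you have on the left? Walk round the ring of the sultine: from S1 to C9, on to C7 and C2, which share the ring's carbon-carbon double bond, on to C6, then to O4, and back to S1. That is a ring of six atoms, with sulfur and oxygen bonded to each other. What stands on those atoms? S1 carries an unlabelled oxygen, doubly bonded, outside the ring. C9 carries the acetyl group and one hydrogen. C7 and C2 carry one hydrogen each. C6 is a methylene group, and O4 carries nothing beyond its two ring bonds. C9 and S1 are both drawn as stereocentres.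

What lies on the right? Two molecules. One is the diene, a chain that runs from the acetyl group through C9, C7 and C2 to a methylene end at C6. The other is sulfur dioxide, made of S1, O4 and the unlabelled oxygen.

Which bonds have to go? Two bonds break, C9-S1 and C6-O4, and they are the two bonds that tie the sulfur unit to the carbon chain. Now read along the carbon chain. C9-C7 rises to a double bond, and C2-C6 rises to a double bond. C7-C2, the double bond of the ring, drops to a single bond. On the sulfur side, O4-S1 rises to a double bond. The acetyl group stays on C9 from one end of the path to the other and keeps its carbonyl.

And the saddle point between the two ends? There the reacting atoms form a ring of six atoms, and the shape is exo and s-cis: the oxygen of the acetyl group's carbonyl stands on the same side of its bond to C9 as the forming double bond C9-C7. Where does that point lie on the way from the sultine to the diene?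

At B3LYP-D3(BJ)/def2-SVP in the gas phase: electronic energies, counted from the minimum at the reactant end of the path; a bond's progress is the share made of its change in Wiberg bond order between the path's two ends.

The step has a barrier of 13.5 kcal/mol and a reaction energy of +2.8 kcal/mol.

At the saddle point C9-S1 measures 2.42 Å (bond order 0.34) and C6-O4 measures 1.90 Å (bond order 0.45).

There the two breaking bonds have come 55% of their way on the mean; in its class, 276 steps computed alike, the median is 55% and eight of ten lie between 53% and 57%: this step lies inside that span.

Up to a reaction energy of +7.3 kcal/mol, their median, these steps make up the less uphill half, with saddle points at a median of 54%; the other half at 56%: in this class the bonds have come less far at the saddle points of the less uphill steps; this step is of the less uphill half.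

Beside two other classes computed alike, from the most downhill on, each with its median reaction energy and the median of how far the bonds have come at its saddle points: a hydride shift from boron to carbon in the Lewis adduct of a borane and a carbonyl compound, 238 steps: -37.7 kcal/mol, 9%; a cycloreversion of a primary ozonide to a carbonyl oxide and a carbonyl compound, 32 steps: -10.1 kcal/mol, 54%; this step's class, 276 steps: +7.3 kcal/mol, 55%.

In this step's class the bonds have come within 2 points of the class's median in eight of ten or more of the steps: so much to allow for on a next step of the class; less far the less uphill that next step is. Oxidised sulfur needs a larger basis than def2-SVP. B3LYP-D3(BJ)/def2-SVP puts this step's reaction energy too high: on the same geometries ωB97M-V/def2-TZVP gives +0.7 kcal/mol. ωB97M-V/def2-TZVP also gives this step a barrier of 20.2 kcal/mol, though it may overshoot there.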